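On the left of the drawing stands `C[C:9]#[N+:1][CH2-:5]`. A methyl group sits on C9, N1 sits between C9 and C5, and C5 is a methylene end with two hydrogens. The formal positive charge lies on N1 and the formal negative charge on C5. The second partner, `C/[CH:6]=[CH:3]\C1CCC1`, has a double bond between C6 and C3, with a methyl group on C6 and a cyclobutyl group on C3.

The whole step reads `C[C:9]#[N+:1][CH2-:5].C/[CH:6]=[CH:3]\C1CCC1>>C[C:9]1=[N:1][CH2:5][C@@H:3](C2CCC2)[C@H:6]1C`. Two bonds form, C9-C6 and C5-C3, while C6-C3 drops to a single bond and C9-N1 drops from a triple to a double bond. C9-C6 joins two carbons that each bear a methyl group. C5-C3 joins the methylene end to the carbon with the cyclobutyl group. Three atoms of the first partner, C9, N1 and C5, enter the new ring, and two of the second, C6 and C3.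

The product has a five-membered ring.

The step drawn here, read from left to right, is a 1,3-dipolar cycloaddition of a nitrile ylide to an alkene.

For the path that comes now, the level is B3LYP-D3(BJ)/def2-SVP in the gas phase, the energies are given in electronic energy and a barrier is counted from the complex of the two partners, unless something else is named. As for the bonds, charges are IAO charges and bond orders are Wiberg bond orders in the IAO basis.

On the path, the atoms to look at are C9 with C6 and C5 with C3: the point at 27% of the stretch of the path in which the bonds change has an electronic energy at B3LYP-D3(BJ)/def2-SVP in the gas phase of 9.4 kcal/mol above the complex of the two partners, with 2.54 Å for C9-C6 (bond order 0.13), 2.69 Å for C5-C3 (0.13). C9-C6 and C5-C3 remain the bonds to follow.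

Where does the transition state lie? The transition state is reached at 39% of the stretch of the path in which the bonds change. How far have the bond changes come there? Judged by how far the bond changes have come at the transition state, 23% on average (under 40% early, over 60% late), the transition state is early; the per cent of the stretch says where it lies on the way, which is another measure.

How high is the transition state? The climb comes out as a 10.4 kcal/mol barrier above the complex of the two partners, in electronic energy at B3LYP-D3(BJ)/def2-SVP in the gas phase. Beside it stands an 11.9 kcal/mol barrier above the complex of the two partners, in electronic energy at ωB97M-V/def2-TZVP//B3LYP-D3(BJ)/def2-SVP in the gas phase.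

Of the two new bonds, C9-C6 and C5-C3, which has come further at the transition state? C9-C6 and C5-C3 are about equally far along at the transition state. And do C5-C3 and C9-C6 change together or one after the other? Along the path C5-C3 and C9-C6 change together.

The same pairs of atoms, C9 with C6 and C5 with C3, are then the ones to look at: the point at 74% of the stretch of the path in which the bonds change has an electronic energy at B3LYP-D3(BJ)/def2-SVP in the gas phase of 12.9 kcal/mol below the complex of the two partners, with 2.00 Å for C9-C6 (bond order 0.73), 2.02 Å for C5-C3 (0.76).

The path goes on beyond the point at 74% of that stretch: the energy there is still 51.8 kcal/mol above the minimum at the product end of the path. The calculation gives a reaction energy of -64.7 kcal/mol between the minima at the two ends of the path, in electronic energy at B3LYP-D3(BJ)/def2-SVP in the gas phase. B3LYP-D3(BJ)/def2-SVP puts this step's reaction energy too high: on the same geometries ωB97M-V/def2-TZVP gives -73.5 kcal/mol.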